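I start with the drawing, `COC(OC)[C@@H:1]([O:9][CH:5]=[CH2:8])[CH:4]=[CH2:3]`. C1 is the crowded centre of the picture. It carries the carbon that holds two methoxy groups, it carries O9, and it carries the vinyl group made of C4 and C3. O9 leads on to a second vinyl group, C5 and C8. I count the chain: C3, C4, C1, O9, C5, C8. Six atoms, with a terminal methylene at each end.

Now the product, `COC(OC)/[CH:1]=[CH:4]\[CH2:3][CH2:8][CH:5]=[O:9]`. C8-C3 forms. O9-C1 breaks. C5-O9 rises to a double bond, and that gives the aldehyde. C1-C4 rises to a double bond, drawn cis. C8-C5 drops to a single bond. C4-C3 drops to a single bond. The reacting atoms close a ring of six atoms at the transition state, in a chair shape.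

How high is the climb? The forecaster reasoned, probably mistakenly, that the group with the two methoxy units on C1 (in fact an inductively electron-withdrawing group) would steady partial positive character there as the bond to oxygen stretches. It thought that this should bring the barrier under that of the bare parent ether. It reasoned that the cis alkene would put this group in a pseudo-axial place in the chair, and that this should take back part of the help.

And the energy of the reaction? The forecaster argued that a carbonyl group should be worth more than the ether link and the vinyl double bond given up. It expected a clear release of energy, and it expected no added conjugation in the product.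

I need a convention before any value: the level is ωB97M-V/def2-TZVP//B3LYP-D3(BJ)/def2-SVP in the gas phase and the energies are given in electronic energy, unless something else is named; a barrier is counted from the reactant at its lowest located minimum. For this saddle point the calculation gives a barrier of 33.6 kcal/mol in electronic energy above the reactant at its lowest located minimum at ωB97M-V/def2-TZVP//B3LYP-D3(BJ)/def2-SVP in the gas phase. On the height, the blind forecast of 26.0 kcal/mol for the barrier in electronic energy above the reactant at its lowest located minimum at ωB97M-V/def2-TZVP//B3LYP-D3(BJ)/def2-SVP in the gas phase lies 7.6 kcal/mol under the calculated value. Across the step I find a reaction energy of -16.0 kcal/mol in electronic energy between the separate, relaxed molecules of the two sides at ωB97M-V/def2-TZVP//B3LYP-D3(BJ)/def2-SVP in the gas phase. The blind forecast of -18.0 kcal/mol for the reaction energy in electronic energy between the separate, relaxed molecules of the two sides at ωB97M-V/def2-TZVP//B3LYP-D3(BJ)/def2-SVP in the gas phase lies 2.0 kcal/mol under the calculated value and counts as a hit.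

That is one way to quote the barrier. I keep the geometries and vary the level: with the saddle point and the minima on both sides kept as optimised at B3LYP-D3(BJ)/def2-SVP, the barrier in electronic energy above the reactant at its lowest located minimum in the gas phase comes to 28.8 kcal/mol at B3LYP-D3(BJ)/def2-SVP, 28.6 kcal/mol at B3LYP/6-31G(d), 26.6 kcal/mol at B3LYP-D3(BJ)/def2-TZVP, 35.7 kcal/mol at ωB97X-D/def2-SVP and 33.6 kcal/mol at ωB97M-V/def2-TZVP. I take the shifts one at a time. In electronic energy in the gas phase, the change from B3LYP-D3(BJ)/def2-SVP to B3LYP/6-31G(d)//B3LYP-D3(BJ)/def2-SVP moves the barrier, counted from the reactant at its lowest located minimum, by 0.2 kcal/mol, which counts as about the same. In electronic energy in the gas phase, the change from B3LYP-D3(BJ)/def2-SVP to B3LYP-D3(BJ)/def2-TZVP//B3LYP-D3(BJ)/def2-SVP lowers the barrier, counted from the reactant at its lowest located minimum, by 2.2 kcal/mol. In electronic energy in the gas phase, the change from B3LYP-D3(BJ)/def2-SVP to ωB97X-D/def2-SVP//B3LYP-D3(BJ)/def2-SVP raises the barrier, counted from the reactant at its lowest located minimum, by 6.8 kcal/mol.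

Finally I vary the medium. Going from the gas phase to the SMD (solvation model based on density) continuum model of toluene at B3LYP-D3(BJ)/def2-SVP, in electronic energy, lowers the barrier, counted from the reactant at its lowest located minimum, by 1.4 kcal/mol. Going from the gas phase to a conductor-like polarizable continuum model of acetonitrile at B3LYP-D3(BJ)/def2-SVP, in electronic energy, lowers the barrier, counted from the reactant at its lowest located minimum, by 1.9 kcal/mol. Going from the gas phase to the SMD (solvation model based on density) continuum model of acetonitrile at B3LYP-D3(BJ)/def2-SVP, in electronic energy, lowers the barrier, counted from the reactant at its lowest located minimum, by 2.0 kcal/mol.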